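For the step `CO[c:2]1[cH:8][cH:6]o[cH:5]1.Brc1ccc(C[CH:9]=[O:3])cc1>>CO[C:2]1=[CH:8][C@@H:6]2O[C@H:5]1[O:3][C@H:9]2Cc1ccc(Br)cc1`, how high is the barrier, how long are the two forming bonds at the transition state, and where between reactants and product does that transition state stand?

On seeing these structures the forecaster thought of the furan ring as a four-atom diene running through C5, C2, C8 and C6, with the aldehyde group C9-O3 as the two-atom partner. The step drawn here, read from left to right, is a hetero-Diels-Alder reaction of a diene with a heterodienophile. Partner A is `CO[c:2]1[cH:8][cH:6]o[cH:5]1`, which bears C2, C5, C6 and C8, and partner B is `[O:3]=[CH:9]Cc1ccc(Br)cc1`, which bears O3 and C9.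

The drawings settle the bookkeeping. C6-C9 and C5-O3 form, C9-O3 drops to a single bond, and C8-C2 rises to a double bond. In the product the old ring oxygen bridges C5 and C6, and the methoxy group stays on C2.

The forecaster reasoned that the methoxy group on C2 would make partner A a reasonably good donor. It expected C9 to be the electron-poor end of the carbonyl. C6-C9 should then be the more advanced contact. C5-O3 should lag behind, since the carbonyl oxygen would itself be electron-rich. The forecaster guessed a length for each contact, with C5-O3 the longer. The forecaster pictured a carbon-carbon bond moderately formed beside a carbon-oxygen bond still long. It concluded that the transition state would be central in overall progress.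

For the height of the step, the forecaster judged a furan ring to be a demanding diene. It reasoned that an aldehyde without activation would be a weak dienophile. It thought the loss of translational and rotational entropy on bringing two molecules together would add a free-energy penalty. The forecaster guessed its barrier from these contributions.

Now the calculation. The transition state has the reacting atoms in a ring of six atoms and is exo. Start with the carbon-carbon contact. The optimised structure has C6-C9 measuring 1.83 Å at the transition state. The forecast of 2.05 Å for C6-C9 turned out 0.22 Å too long. For the carbon-oxygen contact the calculation has C5-O3 measuring 2.06 Å. The forecast of 2.30 Å for C5-O3 turned out 0.24 Å too long. The path ends with C6-C9 measuring 1.57 Å at the product end of the path and C5-O3 measuring 1.44 Å.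

Turn now to the bonding in the same structure. The bond orders are of Wiberg's kind, in the IAO basis and the charges are IAO charges, at B3LYP-D3(BJ)/def2-SVP. The old diene skeleton shows C8-C2 with a bond order of 1.52 at the transition state, C6-C8 with a bond order of 1.18 and C2-C5 with a bond order of 1.19. The carbonyl group shows C9-O3 with a bond order of 1.33. The new contacts show C6-C9 with a bond order of 0.62 and C5-O3 with a bond order of 0.35. C6-C9 has covered 66% of the way to its product bond order, and C5-O3 has covered 38% of the way to its product bond order. The two forming bonds have made 52% of their change in bond order on average. Where does that place the transition state? The blind forecast that the transition state would be central holds: this is a central transition state. The path has a single stage. Charge passes between the two molecules: partner A has given up 0.33 e of charge at the transition state, and partner B has taken up 0.33 e of charge at the transition state.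

What remains is the energy of the step. Unless the sentence names something else, read every energy as free energy (harmonic, 1 atm) at ωB97M-V/def2-TZVP on geometries from B3LYP-D3(BJ)/def2-SVP in the gas phase and every barrier as measured from the separated molecules. Between the two sides the calculation has a reaction energy that comes to 12.0 kcal/mol in free energy (harmonic, 1 atm) between the separate, relaxed molecules of the two sides at ωB97M-V/def2-TZVP//B3LYP-D3(BJ)/def2-SVP in the gas phase. The cost of reaching the saddle point splits into distortion and interaction. The 29.8 kcal/mol of electronic energy to distort partner A, the 22.3 kcal/mol of electronic energy to distort partner B and the electronic interaction energy of -31.1 kcal/mol between them add up to the barrier of 21.0 kcal/mol in electronic energy above the separated molecules at B3LYP-D3(BJ)/def2-SVP in the gas phase. Of the two distortions, the electronic distortion energy of partner A at B3LYP-D3(BJ)/def2-SVP in the gas phase, 29.8 kcal/mol, is larger than that of partner B, 22.3 kcal/mol. Finally, the step has a barrier of 39.3 kcal/mol in free energy (harmonic, 1 atm) above the separated molecules at ωB97M-V/def2-TZVP//B3LYP-D3(BJ)/def2-SVP in the gas phase. The blind forecast of 31.0 kcal/mol for the barrier in free energy (harmonic, 1 atm) above the separated molecules at ωB97M-V/def2-TZVP//B3LYP-D3(BJ)/def2-SVP in the gas phase turned out 8.3 kcal/mol too low.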